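Start with `C=C/[CH:1]=[N+:4](\C)[CH2-:8]`. C1 carries a vinyl group and stands double-bonded to N4, which bears a methyl group and the formal positive charge. C8, the other neighbour of N4, is a methylene end with the formal negative charge. Then `C/[CH:7]=[CH:6]\OC(F)(F)F`. C7 carries a methyl group, and C6, its partner in the double bond, carries the oxygen of a trifluoromethoxy group.

Drawn as one reaction, the two come to `C=C/[CH:1]=[N+:4](\C)[CH2-:8].C/[CH:7]=[CH:6]\OC(F)(F)F>>C=C[C@@H:1]1[N:4](C)[CH2:8][C@@H:6](OC(F)(F)F)[C@H:7]1C`. As drawn, from left to right, this step is a 1,3-dipolar cycloaddition of an azomethine ylide to an alkene.

C1 and C8 are the ends of the dipole, with N4 as its middle atom; C6 and C7 are the two alkene carbons. Two bonds form, C1-C7 and C8-C6. C1-N4 drops to a single bond. C7-C6 drops to a single bond. The vinyl group stays on C1, the methyl groups stay on N4 and C7, and the oxygen stays on C6, so every substituent ends up on the ring of `C=C[C@H:1]1[C@H:7](C)[C@H:6](OC(F)(F)F)[CH2:8][N:4]1C`. That ring, as drawn, has five members: C1, N4, C8, C6 and C7. At the transition state the reacting atoms form a ring of five atoms; its shape is exo, with the methyl group as the reference. The drawings leave three matters open: the height of the barrier, the place of the transition state on the path, and the progress of C1-C7 and C8-C6 there.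

The level is B3LYP-D3(BJ)/def2-SVP in the gas phase, the energies are given in electronic energy and a barrier is counted from the complex of the two partners, unless something else is named. How high is the barrier on the way to the ring? The climb comes out as a barrier that comes to 4.9 kcal/mol in electronic energy above the complex of the two partners at B3LYP-D3(BJ)/def2-SVP in the gas phase. Beside it stands a barrier that comes to 5.7 kcal/mol in electronic energy above the complex of the two partners at ωB97M-V/def2-TZVP//B3LYP-D3(BJ)/def2-SVP in the gas phase.

The path has a single stage. Where on that path does the transition state lie? The transition state lies at 35% of the stretch of the path in which the bonds change.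

The bond orders are of Wiberg's kind, in the IAO basis. How much of their change in bond order have C1-C7 and C8-C6 made at the transition state? The two forming bonds have made 24% of their change in bond order at the transition state, on average: by that measure (under 40% early, over 60% late) it is early; where it lies on the way, in per cent of the stretch, is another measure.

The atoms to watch now are C1 and C7 on one side, C8 and C6 on the other. The point at 51% of the stretch of the path in which the bonds change has an electronic energy at B3LYP-D3(BJ)/def2-SVP in the gas phase of 2.3 kcal/mol above the complex of the two partners, with 2.35 Å for C1-C7 (bond order 0.39), 2.12 Å for C8-C6 (0.51).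

The same two bonds, C1-C7 and C8-C6, are the ones to read further on. The point at 97% of that stretch has an energy of -35.9 kcal/mol, with 1.78 Å for C1-C7 (bond order 0.86), 1.61 Å for C8-C6 (0.94). At 97% of that stretch the path is not yet at its end: the energy there lies 12.7 kcal/mol above the minimum at the product end of the path. The step has a reaction energy of -48.6 kcal/mol in electronic energy between the minima at the two ends of the path at B3LYP-D3(BJ)/def2-SVP in the gas phase. This step's reaction energy is better taken from ωB97M-V/def2-TZVP, which on the same geometries gives -59.8 kcal/mol.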